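Two bonds have to be made in `C/[N:9]=[N+:6](\C)[N-:7]c1c(F)c(F)c(F)c(F)c1F.C[C:1]#[CH:5]>>C[N:9]1[N:6](C)[N:7](c2c(F)c(F)c(F)c(F)c2F)[C:1](C)=[CH:5]1`: N9-C5 and N7-C1. No bond breaks as drawn. N9-N6 drops to a single bond, and C5-C1 goes from the triple bond of the alkyne to the double bond of the new ring. The nitrogen N9 carries a methyl group and ends up on C5, the alkyne carbon that bears the hydrogen. N7 carries the pentafluorophenyl ring and ends up on C1, the alkyne carbon that bears the methyl group. The positive charge on N6 and the negative charge on N7 in the drawn reactant are gone in the drawn product. As drawn, from left to right, this step is a 1,3-dipolar cycloaddition of an azimine to an alkyne.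

How high is the barrier of this step? From which starting point is it counted, and what becomes of the number when the method changes around the same structures?

Unless something else is named, an energy here is an electronic energy at ωB97M-V/def2-TZVP on geometries from B3LYP-D3(BJ)/def2-SVP in the gas phase, and a barrier is counted from the separated molecules. On this count, the step has a barrier in electronic energy above the separated molecules at ωB97M-V/def2-TZVP//B3LYP-D3(BJ)/def2-SVP in the gas phase that comes to 19.8 kcal/mol. The two partners also form a complex, and a count can start from there as well. From that complex, the same saddle point has a barrier in electronic energy above the complex of the two partners at ωB97M-V/def2-TZVP//B3LYP-D3(BJ)/def2-SVP in the gas phase that comes to 25.9 kcal/mol. How far apart do the two zeros lie at the level that produced the geometries? Counted from the complex of the two partners the barrier in electronic energy at B3LYP-D3(BJ)/def2-SVP in the gas phase is 8.1 kcal/mol higher than counted from the separated molecules. One caution: in a basis of this size each partner borrows the other's basis functions once the two are close, which lowers the complex and the transition state by a few kcal/mol against the separated molecules (basis-set superposition).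

A second choice is the method itself. The structures can stay fixed while the energy is evaluated anew. What does each method give for the climb from the separated molecules? Keeping the structures of the saddle point and of the minima on both sides as B3LYP-D3(BJ)/def2-SVP gave them, the barrier in electronic energy above the separated molecules in the gas phase is 12.4 kcal/mol at B3LYP-D3(BJ)/def2-SVP, 17.8 kcal/mol at M06-2X/6-311+G(d,p), 17.0 kcal/mol at PBE0-D3(BJ)/def2-TZVP and 19.8 kcal/mol at ωB97M-V/def2-TZVP. Taken one at a time, in electronic energy in the gas phase, the change from B3LYP-D3(BJ)/def2-SVP to M06-2X/6-311+G(d,p)//B3LYP-D3(BJ)/def2-SVP raises the barrier, counted from the separated molecules, by 5.4 kcal/mol. In the same way, in electronic energy in the gas phase, the change from B3LYP-D3(BJ)/def2-SVP to PBE0-D3(BJ)/def2-TZVP//B3LYP-D3(BJ)/def2-SVP raises the barrier, counted from the separated molecules, by 4.6 kcal/mol.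

A last variation surrounds the molecules with a continuum. Two solvents enter, each with two models. What becomes of the climb from the separated molecules in each? For the first solvent, going from the gas phase to a conductor-like polarizable continuum model of acetonitrile at B3LYP-D3(BJ)/def2-SVP, in electronic energy, raises the barrier, counted from the separated molecules, by 4.1 kcal/mol, and going from the gas phase to the SMD (solvation model based on density) continuum model of acetonitrile at B3LYP-D3(BJ)/def2-SVP, in electronic energy, raises the barrier, counted from the separated molecules, by 3.4 kcal/mol. For the second solvent, going from the gas phase to a conductor-like polarizable continuum model of toluene at B3LYP-D3(BJ)/def2-SVP, in electronic energy, raises the barrier, counted from the separated molecules, by 2.3 kcal/mol, and going from the gas phase to the SMD (solvation model based on density) continuum model of toluene at B3LYP-D3(BJ)/def2-SVP, in electronic energy, raises the barrier, counted from the separated molecules, by 1.3 kcal/mol.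

Where does the step lead? It ends in the neutral five-membered ring of `CC1=CN(C)N(C)N1c1c(F)c(F)c(F)c(F)c1F`. The step has a reaction energy in electronic energy between the minima at the two ends of the path at B3LYP-D3(BJ)/def2-SVP in the gas phase that comes to -45.0 kcal/mol. The step also has a reaction energy in electronic energy between the minima at the two ends of the path at ωB97M-V/def2-TZVP//B3LYP-D3(BJ)/def2-SVP in the gas phase that comes to -45.4 kcal/mol.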